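Notes to self on this one. Start with what sits on the reacting atoms in the drawing: `C/[N:4]=[N+:2](\C)[N-:7]C(=O)C(F)(F)F.C1CC1[CH:1]=[CH2:9]>>C[N:4]1[N:2](C)[N:7](C(=O)C(F)(F)F)[CH2:9][C@@H:1]1C1CC1`. As drawn, from left to right, this step is a 1,3-dipolar cycloaddition of an azimine to an alkene.

The azimine is a chain of three nitrogens, N4, N2 and N7, and each one carries something. N4 at one end has a methyl group and a double bond to N2. N2 in the middle has the second methyl group, the formal positive charge and a single bond to N7. N7 at the other end has the formal negative charge and a trifluoroacetyl group, joined through its carbonyl carbon, with the three fluorines on the carbon beyond that.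

The alkene is vinylcyclopropane. C1 is the inner alkene carbon, with one hydrogen and the cyclopropyl ring attached through one ring carbon. C9 is the methylene end, with two hydrogens and nothing else. None of the bonds of the three-membered ring stands among the changes.

Now the atom map. Two bonds form, N4-C1 and N7-C9. So the end of the chain with the methyl group joins the alkene carbon with the cyclopropyl ring, and the end with the trifluoroacetyl group joins the methylene end. N4-N2 drops to a single bond, and C1-C9 drops to a single bond. N2-N7 is drawn single on both sides.

New in the product is a five-membered ring of three nitrogens and two carbons, with no formal charges. C1 is now a drawn stereocentre.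

Both barriers are electronic energies in the gas phase, counted from the separated molecules, on geometries from B3LYP-D3(BJ)/def2-SVP. 2.4 kcal/mol at B3LYP-D3(BJ)/def2-SVP, 10.1 kcal/mol at ωB97M-V/def2-TZVP: this step's barrier moves by +7.7 kcal/mol between the two. Eight of ten of the 154 steps of its class computed alike show a move between +5.4 kcal/mol and +9.5 kcal/mol, with a median of +7.6 kcal/mol: this step lies inside that span. For a next step of this class computed alike: add the class's median to the barrier at B3LYP-D3(BJ)/def2-SVP and allow for 2.2 kcal/mol: so near the sum came to the barrier at ωB97M-V/def2-TZVP in eight of ten or more of these steps. For this step the sum is 10.0 kcal/mol and the barrier at ωB97M-V/def2-TZVP 10.1 kcal/mol: 0.1 kcal/mol apart, within the allowance.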